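`CC(C)(C)[C@@H:3](C)[C:7](=O)[N:6]=[N+:9]=[N-:4]`

Question: what does replacing the tert-butyl group on C3 of this azide by a chloro group do to the barrier of the rearrangement and to its transition state?

A single group differs between the two structures: C3 carries a tert-butyl group in `C[C@@H:3]([C:7](=O)[N:6]=[N+:9]=[N-:4])C(C)(C)C` and a chlorine atom in `C[C@H:3](Cl)[C:7](=O)[N:6]=[N+:9]=[N-:4]`. In both, C3 also holds a methyl group and a hydrogen and is joined to the carbonyl carbon C7, which bears N6, and the chain continues through N9 to N4. The tert-butyl member runs as `CC(C)(C)[C@@H:3](C)[C:7](=O)[N:6]=[N+:9]=[N-:4]>>CC(C)(C)[C@@H:3](C)[N:6]=[C:7]=O.[N:9]#[N:4]`, and the chloro member makes the same bond changes. C3-N6 forms, C3-C7 breaks and N6-N9 breaks, and N9 and N4 leave as a dinitrogen molecule. The changed group therefore stands directly on a reacting atom, one that loses a bond and gains another.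

Three questions are open. How high is the barrier in each member? What happens at the transition state to the two bonds at C3? Where does the step end?

Throughout, barriers are counted from the reactant at its lowest located minimum; unless something else is named they are given in electronic energy, in the gas phase, at ωB97M-V/def2-TZVP//B3LYP-D3(BJ)/def2-SVP. In the calculation, from the tert-butyl member to the chloro member the barrier in electronic energy above the reactant at its lowest located minimum at ωB97M-V/def2-TZVP//B3LYP-D3(BJ)/def2-SVP in the gas phase goes up by 1.8 kcal/mol, from 26.0 kcal/mol to 27.8 kcal/mol.

Now the transition state of each member, bond by bond, where bond orders are Wiberg bond orders in the IAO basis, at B3LYP-D3(BJ)/def2-SVP. Neither N6 nor N9 carries the changed group, and the bond between them serves as the yardstick for the two bonds at C3. The new bond on the changed carbon is the one to ask about next. How does C3-N6 stand against N6-N9? Here at the transition state of the tert-butyl member, C3-N6 is less advanced than N6-N9, and at the transition state of the chloro member, C3-N6 is less advanced than N6-N9.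

What of C3-C7, the bond that the changed carbon gives up? For this bond, at the transition state of the tert-butyl member, C3-C7 is less advanced than N6-N9, and at the transition state of the chloro member, N6-N9 is further along than C3-C7.

Setting the two saddle points side by side, the two members are about the same in the mean share of their change in bond order that the three forming and breaking bonds have made, the share of its change in bond order that C3-N6 has made, the share of its change in bond order that C3-C7 has made, the share of its change in bond order that N6-N9 has made and the synchronicity, all at the transition state. As for the place on the path, The transition state is early in both members.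

The step ends in `C[C@@H:3]([N:6]=[C:7]=O)C(C)(C)C` for one member and `C[C@H:3](Cl)[N:6]=[C:7]=O` for the other, each with N6 now bound to C3, beside dinitrogen. Over the whole step, the reaction energy in electronic energy between the separate, relaxed molecules of the two sides at ωB97M-V/def2-TZVP//B3LYP-D3(BJ)/def2-SVP in the gas phase for the tert-butyl member, -54.8 kcal/mol, and that for the chloro member, -55.7 kcal/mol, are about the same.

One reading of the barriers remains, taken from the method that supplied the geometries. The barrier in electronic energy above the reactant at its lowest located minimum at B3LYP-D3(BJ)/def2-SVP in the gas phase for the tert-butyl member, 33.9 kcal/mol, is lower than that for the chloro member, 36.2 kcal/mol.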